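`CO[C:5]1=[C:6](Cl)[C:10](=[O:9])[C:2](=[O:1])[O:8]1>>CO[C:5]([C:6](Cl)=[C:10]=[O:9])=[O:8].[C-:2]#[O+:1]`

`Fc1ccc([C:5]2=[C:6](Cl)[C:10](=[O:9])[C:2](=[O:1])[O:8]2)cc1>>[O+:1]#[C-:2].Fc1ccc([C:5](=[O:8])[C:6](Cl)=[C:10]=[O:9])cc1`

Each of the two reactions drawn here, read from left to right, is a loss of carbon monoxide from a furan-2,3-dione to an alpha-oxoketene.

The one change between the two structures stands on C5: the methoxy member carries a methoxy group there, bonded through its oxygen, and the 4-fluorophenyl member carries a phenyl ring bonded through one ring carbon, with fluorine on the ring carbon opposite. The rest of the two reactants is identical. Each reactant is built on a five-membered ring of one oxygen atom and four carbon atoms. Going round it from the ring oxygen O8, one meets C5, then C6, which bears chlorine and is double-bonded to C5, then the ketone carbon C10 with its oxygen O9, then the carbonyl carbon C2 with its oxygen O1, which closes the ring back onto O8.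

In both members two bonds break, O8-C2 and C2-C10, and no bond forms between atoms that were apart. C2 leaves the ring with O1, and C2-O1 rises to a triple bond in carbon monoxide. In the part that stays, O8-C5 rises to a double bond, C6-C5 drops to a single bond, and C10-C6 rises to a double bond. The changed group therefore sits on an atom that loses no bond but is directly bonded to O8, which does. The products are carbon monoxide and an open chain in which C6 bears chlorine and stands between the ketene carbon C10, carrying O9, and the carbonyl carbon C5, carrying O8. C5 keeps the changed group, giving a methyl ester in the methoxy member and an aryl ketone in the 4-fluorophenyl member.

Which barrier is the lower is said only for gaps over 1.0 kcal/mol; either member's barrier starts from the reactant at its lowest located minimum; electronic energy and the level B3LYP-D3(BJ)/def2-SVP hold for every barrier here; one set of geometries, from the gas phase, serves both media.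

The methoxy member comes to a barrier of 20.2 kcal/mol in the gas phase, the 4-fluorophenyl member to one of 35.4 kcal/mol, a gap of 15.2 kcal/mol with the methoxy member as the lower.

In a conductor-like polarizable continuum model of toluene one finds a barrier of 22.4 kcal/mol for the methoxy member and of 37.0 kcal/mol for the 4-fluorophenyl member; between the two lies a gap of 14.6 kcal/mol, the methoxy member being the lower.

From the gas phase to the conductor-like model of toluene the methoxy member's barrier moves by +2.2 kcal/mol and the 4-fluorophenyl member's by +1.6 kcal/mol; the gap between the two, counted as the 4-fluorophenyl member's barrier less the methoxy member's, changes from +15.2 kcal/mol to +14.6 kcal/mol, by 0.6 kcal/mol.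

Across 345 counted pairs of 238 reactions in this class, by size, the median move is 1.6 kcal/mol for a barrier and 0.2 kcal/mol for a gap, and eight gaps of ten move by 0.5 kcal/mol or less; counted over the 196 pairs whose gap is called in the gas phase: the same order in the conductor-like model of toluene in 185, the other order in none, too close to call in 11; the count holds this pair too.

Should a further pair of this class come up, carry the gap over from the gas phase to the conductor-like model of toluene unchanged and allow 0.5 kcal/mol, which covers eight cases of ten; against a gap's 0.2 kcal/mol, a barrier's own median move is 1.6 kcal/mol: twice as much or more; the 0.5 kcal/mol comes from the spread of the gaps' moves and holds nothing of the error of the continuum model.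

Here the gap moves by 0.6 kcal/mol and so lies beyond the 0.5 kcal/mol that eight of ten keep; the order of the two holds, with the methoxy member the lower in the gas phase as in the conductor-like model of toluene.

How often such an estimate holds was counted on some computed cases of the class; for further cases it may hold less often.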